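`Cl/[CH:5]=[CH:4]\[CH2:6][O:2][CH:3]=[CH2:1]`

The bond to be made is C1-C5, which forms between the two terminal carbons of the chain, and the bond to be broken is O2-C6, which breaks in the same step of `Cl/[CH:5]=[CH:4]\[CH2:6][O:2][CH:3]=[CH2:1]>>Cl[C@@H:5]([CH2:1][CH:3]=[O:2])[CH:4]=[CH2:6]`. The reactant `[CH2:1]=[CH:3][O:2][CH2:6]/[CH:4]=[CH:5]\Cl` is an open-chain ether. On one side of O2 stands a two-carbon unit, in which C3 carries one hydrogen and is double-bonded to the methylene end C1. On the other side stands a three-carbon unit that begins with the methylene carbon C6. C6 is joined to C4, and C4 is double-bonded to C5, the end carbon of this unit. C5 bears one hydrogen and the only substituent of the molecule, a chlorine atom, and the chlorine and C6 stand cis across that double bond. The reacting atoms C1, C3, O2, C6, C4 and C5 form a ring of six atoms at the transition state, and this ring is a boat. Within it, C3-O2 rises to a double bond and C6-C4 rises to a double bond, while C1-C3 drops to a single bond and C4-C5 drops to a single bond. The product `[CH2:6]=[CH:4][C@@H:5](Cl)[CH2:1][CH:3]=[O:2]` is an open-chain aldehyde and an isomer of the reactant: no atom is gained or lost. C3, still with its hydrogen, is the aldehyde carbon, and O2 is its oxygen, now bonded to no other carbon. C1 is a methylene link between the aldehyde carbon and C5. C6 has become the methylene end of a vinyl group, with C4 as its inner carbon, and this vinyl group is attached to C5. The chlorine stays on C5, which now carries four different groups: chlorine, hydrogen, the methylene link and the vinyl group. C5 is therefore a stereocentre in the product as drawn.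

For this reaction's class there is a card, counted over 49 reactions that we computed ourselves; as drawn, each is a Claisen-type [3,3]-sigmatropic rearrangement of an allyl vinyl or allyl aryl ether, sulfide or amine, and each has a path that joins its two ends; all of them are computed here along the path that passes through a boat-shaped saddle point, start from a 6-substituted allyl vinyl ether, and vary in the (Z) group on the end carbon of the allyl part. Energies are electronic energies at ωB97M-V/def2-TZVP//B3LYP-D3(BJ)/def2-SVP in the gas phase; a barrier counts from the minimum at the reactant end of the path. The card's median barrier is 39.8 kcal/mol, and eight of ten of its barriers lie between 37.4 kcal/mol and 41.1 kcal/mol. As an estimate for a member left out, the median of the others has a mean absolute error of 1.4 kcal/mol; for 82% of the members it lies within two kcal/mol. For this reaction the estimate, the median of the other members, is 39.6 kcal/mol. Its calculated barrier is 41.8 kcal/mol. That lies over the upper end of the span of the card's middle eight tenths. The estimate is 2.2 kcal/mol too low; this miss is larger than the card's mean error, 1.4 kcal/mol. At the saddle point, C1-C5 measures 2.44 Å to 2.52 Å in eight of ten of the card's reactions, 2.49 Å by the card's estimate and 2.46 Å in the calculation; O2-C6 measures 1.97 Å to 2.10 Å in eight of ten of the card's reactions, 2.03 Å by the card's estimate and 2.04 Å in the calculation. As judged by how far its bonds have changed, the saddle point is central.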